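`C[C:8](=O)/[C:1]([OH:2])=[C:4](\C)N`

C1 and C4 are the two carbons of the double bond in the reactant. C1 carries a hydroxyl group, whose oxygen is O2, and an acetyl group, whose carbonyl carbon is C8; C4 carries a methyl group and an amino group. The reaction as drawn is `C[C:8](=O)/[C:1]([OH:2])=[C:4](\C)N>>[H]/[O+:2]=[C-:1]\[C:4](C)(N)[C:8](C)=O`. The steps classed with this one are steps that start from one molecule, taken from a public data set and computed anew; they share one pattern of bonds with it: a carbon-carbon bond forms, a carbon-carbon bond breaks, a carbon-oxygen single bond becomes a double bond and a carbon-carbon double bond becomes a single bond. The class takes in which changing bonds share an atom and leaves out all else in a structure; in size the members go up to 10 non-hydrogen atoms. The acetyl group changes its carbon: C8-C4 forms and C1-C8 breaks in the same step. C1-C4 drops to a single bond, and C1-O2 rises to a double bond. At the saddle point three of the four labelled atoms, C1, C4 and C8, form a ring, and O2 lies outside it. New in the product is a carbon C4 with four single bonds, to the acetyl group, the methyl group, the amino group and C1. The reactant is drawn with no formal charges, and the product with two. C1 has two neighbours, C4 and O2, and is drawn with a negative charge; O2 bears a hydrogen and is drawn with a positive charge. Measured from the minimum at the reactant end of the path, the two barriers share one level, B3LYP-D3(BJ)/def2-SVP in the gas phase, which also gave geometries and harmonic frequencies; in this class one molecule passes through the saddle point. At absolute zero the vibrations still hold energy, the zero-point energy; its change up to the saddle point corrects the electronic barrier. This step's barrier: 70.0 kcal/mol in electronic energy, 68.7 kcal/mol with zero-point energy; the correction is -1.3 kcal/mol. 65 steps of the class are counted: their median correction is -1.9 kcal/mol, and four of five run from -2.5 kcal/mol to -1.4 kcal/mol; this step's correction lies over that range. For a further step of the class: its electronic barrier less 1.9 kcal/mol, margin 0.6 kcal/mol: enough in at least four of five counted steps. Here: 68.1 kcal/mol with the median correction, 68.7 kcal/mol by the calculation: 0.6 kcal/mol apart, inside the margin; the margin is the longer of that range's two sides from the median, so a step beyond the end nearer the median can still lie inside it.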